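At the reactant end of the path stand two separate molecules, `[CH2-]/[N+](C)=C\CC` and `C=C(C)OC`, and the case discussed here is the single step `CC/[CH:5]=[N+:4](/C)[CH2-:2].CO[C:3](C)=[CH2:1]>>CC[C@H:5]1[N:4](C)[CH2:2][C@:3](C)(OC)[CH2:1]1`. On the nitrogen side, N4 is the middle atom of a three-atom unit. It carries a formal positive charge and a methyl group, and it is drawn double-bonded to C5, which bears an ethyl group and a hydrogen. Its other neighbour, the methylene carbon C2, carries the formal negative charge. On the alkene side, C3 bears a methoxy group and a methyl group and is drawn double-bonded to the methylene carbon C1. The step drawn here, read from left to right, is a 1,3-dipolar cycloaddition of an azomethine ylide to an alkene.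

The labels on the two sides of the drawing pair the termini: C5 meets C1, and C2 meets C3. C5-C1 and C2-C3 are thus the two new bonds, while C5-N4 and C1-C3 each drop to a single bond. The product `CC[C@@H:5]1[CH2:1][C@@:3](C)(OC)[CH2:2][N:4]1C` contains a ring of five atoms. In it, N4 keeps its methyl group and carries no formal charge, C3 keeps its methoxy and methyl groups, and C5 keeps its ethyl group. At the transition state the reacting atoms form a ring of five atoms, and the shape is exo, with the methyl group on C3 as the reference group.

The drawing leaves the energy profile between these structures open, and the discussion turns to the calculation for it. The setting, unless another is named: electronic energy, B3LYP-D3(BJ)/def2-SVP, the gas phase, with a barrier measured from the complex of the two partners. By bond order is meant the Wiberg bond order in the IAO basis. Along the path the bonds change in one stage.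

The distances to read are those from C5 to C1 and from C2 to C3: at 25% of the stretch of the path in which the bonds change, the electronic energy at B3LYP-D3(BJ)/def2-SVP in the gas phase is 7.4 kcal/mol above the complex of the two partners, with C5-C1 at 2.66 Å (bond order 0.12), C2-C3 at 2.62 Å (0.13). Where along this stretch does the transition state lie? The transition state comes at 39% of the stretch of the path in which the bonds change. How high does it stand? The calculation places it at an 8.7 kcal/mol barrier above the complex of the two partners, in electronic energy at B3LYP-D3(BJ)/def2-SVP in the gas phase. Beside this value stands a 10.4 kcal/mol barrier above the complex of the two partners, in electronic energy at ωB97M-V/def2-TZVP//B3LYP-D3(BJ)/def2-SVP in the gas phase. Is this transition state early or late? Early or late is judged here by the bond orders: on average the two forming bonds have come 25% of their way at the transition state (early under 40%, late over 60%), which makes it early; the place on the way, in per cent of the stretch, is a second measure.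

Where do C5-C1 and C2-C3 stand near the close of the stretch? At 99% of the stretch of the path in which the bonds change, the electronic energy at B3LYP-D3(BJ)/def2-SVP in the gas phase is 42.7 kcal/mol below the complex of the two partners, with C5-C1 at 1.73 Å (bond order 0.92), C2-C3 at 1.62 Å (0.93). From the point at 99% of that stretch the energy has 13.2 kcal/mol yet to fall to the minimum at the product end of the path. The step as a whole comes out with a -55.9 kcal/mol reaction energy between the minima at the two ends of the path, in electronic energy at B3LYP-D3(BJ)/def2-SVP in the gas phase.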